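Two bonds have to be made and none broken in `Br[c:5]1[cH:1][cH:9]o[cH:8]1.O=C1C=CC(=O)[CH:3]=[C:4]1Cl>>O=C1C=CC(=O)[C@@H:3]2[C@@H:8]3O[C@@H:9]([CH:1]=[C:5]3Br)[C@:4]12Cl`: C9-C4 and C8-C3. As drawn, from left to right, this step is a Diels-Alder reaction.

What do the structures themselves tell? In `Br[c:5]1[cH:1][cH:9]o[cH:8]1`, C8 and C9 are the two carbons bonded to the ring oxygen, and bromine stands on C5. In `O=C1C=CC(=O)[C:4](Cl)=[CH:3]1`, C3 and C4 are joined by a double bond, and chlorine stands on C4. Of the bonds already present, C4-C3 drops to a single bond, as do C9-C1 and C5-C8, while C1-C5 rises to a double bond. C8 and C9 stay joined through the oxygen, so the product is a bridged ring system. The transition state in question is the exo one, and its reacting atoms form a ring of six atoms.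

The drawing holds no energy, and a sceptic asks what has to be fixed before one barrier can be quoted. Which kind of energy is meant? Counted from what? With which method, and in which medium? To begin with, the level is ωB97M-V/def2-TZVP//B3LYP-D3(BJ)/def2-SVP in the gas phase, the energies are given in electronic energy and a barrier is counted from the separated molecules, unless something else is named.

How high, then, is the saddle point? The calculation places it at a barrier of 16.8 kcal/mol above the separated molecules, in electronic energy at ωB97M-V/def2-TZVP//B3LYP-D3(BJ)/def2-SVP in the gas phase. The two partners also form a complex, a minimum at the reactant end of the path, and a count can start there as well. The same saddle point then carries a barrier of 24.1 kcal/mol above the complex of the two partners, in electronic energy at ωB97M-V/def2-TZVP//B3LYP-D3(BJ)/def2-SVP in the gas phase.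

How far apart do the two zeros lie? Counted from the complex of the two partners the barrier in electronic energy at B3LYP-D3(BJ)/def2-SVP in the gas phase is 9.9 kcal/mol higher than counted from the separated molecules. The depth of the complex is no sharp number here: in a double-zeta basis close partners borrow each other's basis functions, and that lowers both the complex and the transition state by a few kcal/mol against the separated molecules.

The next question concerns the method. What do other methods make of the same geometries? With the saddle point and the minima on both sides kept as optimised at B3LYP-D3(BJ)/def2-SVP, the barrier in electronic energy above the separated molecules in the gas phase comes to 12.3 kcal/mol at B3LYP-D3(BJ)/def2-SVP, 16.6 kcal/mol at B3LYP-D3(BJ)/def2-TZVP, 15.2 kcal/mol at ωB97X-D/def2-SVP and 16.8 kcal/mol at ωB97M-V/def2-TZVP. And what does each change of method amount to, set against the method of the geometry? In electronic energy in the gas phase, the change from B3LYP-D3(BJ)/def2-SVP to B3LYP-D3(BJ)/def2-TZVP//B3LYP-D3(BJ)/def2-SVP raises the barrier, counted from the separated molecules, by 4.3 kcal/mol. Likewise, in electronic energy in the gas phase, the change from B3LYP-D3(BJ)/def2-SVP to ωB97X-D/def2-SVP//B3LYP-D3(BJ)/def2-SVP raises the barrier, counted from the separated molecules, by 2.9 kcal/mol.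

Does a surrounding medium alter the count? The barrier, counted from the separated molecules, falls by 1.1 kcal/mol on the way from the gas phase into a conductor-like polarizable continuum model of acetonitrile, at B3LYP-D3(BJ)/def2-SVP, in electronic energy. Next, the barrier, counted from the separated molecules, moves by 0.7 kcal/mol on the way from the gas phase into the SMD (solvation model based on density) continuum model of acetonitrile, at B3LYP-D3(BJ)/def2-SVP, in electronic energy: the two values count as about the same. In the other medium, the barrier, counted from the separated molecules, moves by 0.6 kcal/mol on the way from the gas phase into a conductor-like polarizable continuum model of toluene, at B3LYP-D3(BJ)/def2-SVP, in electronic energy: the two values count as about the same. Finally, the barrier, counted from the separated molecules, moves by 0.3 kcal/mol on the way from the gas phase into the SMD (solvation model based on density) continuum model of toluene, at B3LYP-D3(BJ)/def2-SVP, in electronic energy: the two values count as about the same.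

Where does the step lead? The path has a reaction energy of 1.6 kcal/mol between the minima at the two ends of the path, in electronic energy at B3LYP-D3(BJ)/def2-SVP in the gas phase. It also has a reaction energy of -5.8 kcal/mol between the minima at the two ends of the path, in electronic energy at ωB97M-V/def2-TZVP//B3LYP-D3(BJ)/def2-SVP in the gas phase.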